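`c1cc(-c2ccncc2)cc([C:2]2=[CH:6][C:4](=[O:7])[C:8](=[O:3])[O:5]2)c1>>c1cc(-c2ccncc2)cc([C:2]([CH:6]=[C:4]=[O:7])=[O:5])c1.[C-:8]#[O+:3]`

`CC(C)Oc1cccc([C:2]2=[CH:6][C:4](=[O:7])[C:8](=[O:3])[O:5]2)c1>>CC(C)Oc1cccc([C:2]([CH:6]=[C:4]=[O:7])=[O:5])c1.[C-:8]#[O+:3]`

Read from left to right, both reactions drawn here are of one class: each is a loss of carbon monoxide from a furan-2,3-dione to an alpha-oxoketene.

What stays the same in both reactions is the ring that comes apart. Each starting material has a five-membered ring of four carbons and one oxygen, with an aryl group on one of the ring carbons. Going round the ring, O5 links C2 to C8, C8 carries the carbonyl oxygen O3 and is joined to C4, and C4 carries the carbonyl oxygen O7. C6, with its one hydrogen, stands between C4 and C2 and has a double bond to C2. C2 holds the benzene ring.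

Two bonds break, O5-C8 and C8-C4, and none forms. O5-C2 rises to a double bond, C6-C2 drops to a single bond, C4-C6 rises to a double bond, and C8-O3 rises to a triple bond.

The one group that changes is on the benzene ring. In the 4-pyridyl member it is a pyridine ring, joined through the carbon opposite its nitrogen. In the isopropoxy member it is an isopropyl group joined through an oxygen. Each stands meta to the benzene carbon bonded to C2. The group is therefore on no reacting atom and next to none: it is further off, across the benzene ring.

The products are carbon monoxide, made up of C8 and O3, and an open-chain ketene. In the ketene, C2 is a ketone carbon bearing the aryl group and O5, and C6 links it to C4, which keeps O7.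

The zero of both barriers is the reactant at its lowest located minimum; which barrier is the lower is said only for gaps over 1.0 kcal/mol; the numbers compared are electronic energies in the gas phase; the geometries come from B3LYP-D3(BJ)/def2-SVP for both levels.

At B3LYP-D3(BJ)/def2-SVP the barrier is 28.1 kcal/mol for the 4-pyridyl member and 29.5 kcal/mol for the isopropoxy member: the 4-pyridyl member has the lower one, by 1.4 kcal/mol.

The 4-pyridyl member comes to a barrier of 25.1 kcal/mol at B3LYP-D3(BJ)/def2-TZVP, the isopropoxy member to one of 26.5 kcal/mol; the 4-pyridyl member's is the lower by 1.4 kcal/mol.

Going from B3LYP-D3(BJ)/def2-SVP to B3LYP-D3(BJ)/def2-TZVP, the barrier of the 4-pyridyl member moves by -3.0 kcal/mol, that of the isopropoxy member by -3.0 kcal/mol; the gap, the isopropoxy member's barrier less the 4-pyridyl member's, stays at +1.4 kcal/mol: no move, to the tenth.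

Taking the counted pairs of the class together, 345 pairs of 238 reactions, by size, the median move is 3.4 kcal/mol for a barrier and 0.2 kcal/mol for a gap, and eight gaps of ten move by 0.7 kcal/mol or less; where the gap is called at B3LYP-D3(BJ)/def2-SVP, in 196 pairs, the order holds at B3LYP-D3(BJ)/def2-TZVP in 179, turns in none and is too close to call in 17; the count holds this pair too.

For a further pair of this class, the estimate of the gap at B3LYP-D3(BJ)/def2-TZVP is the gap at B3LYP-D3(BJ)/def2-SVP, to within 0.7 kcal/mol in eight cases of ten; a single barrier is another matter: its median move, 3.4 kcal/mol, is at least twice the gap's, 0.2 kcal/mol; what is counted is how the change of level carries through a pair, not the error of either level.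

This pair's own move of the gap, 0.0 kcal/mol, lies within the 0.7 kcal/mol of eight in ten; and the order stands: the lower barrier is the 4-pyridyl member's at B3LYP-D3(BJ)/def2-SVP and at B3LYP-D3(BJ)/def2-TZVP.

How often such an estimate holds was counted on some computed cases of the class; for further cases it may hold less often.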